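Which bonds have to be broken and made, and between which atoms, in `C[c:4]1[n:9][n:1][n:7](-c2cccnc2)[n:6]1>>C[C:4]#[N+:6][N-:7]c1cccnc1.[N:9]#[N:1]`?

The step drawn here, read from left to right, is a loss of dinitrogen from a 2,5-disubstituted tetrazole to a nitrile imine.

Let us take the bonds one at a time. Two bonds have to break, C4-N9 and N7-N1, and both belong to the five-membered tetrazole ring. No pair of labelled atoms that starts apart ends up joined, so nothing has to be made from scratch. The other two changes are changes of order, in C4-N6 and N1-N9, and each of these bonds already stands in the ring.

It helps to walk round the ring to see where those four bonds lie. Starting at C4, the ring runs to N9, on to N1, on to N7, on to N6, and back to C4. That makes four nitrogens and one carbon. C4 is the ring carbon, and it carries the methyl group. N7 carries the pyridine ring, attached through a carbon that is separated from the pyridine nitrogen by one further carbon. N7 is the one ring nitrogen with a substituent, and it stands between N1 and N6. N9 and N1 are neighbours and carry no substituent.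

Now cut the two bonds. The ring falls into two pieces: N9 and N1 on one side, and C4, N6 and N7 on the other. The pair N9 and N1 departs as dinitrogen, with N1-N9 as its triple bond. In the nitrile imine, C4-N6 is a triple bond, N6 has a formal positive charge and N7 a formal negative charge, while C4 bears the methyl group and N7 the pyridine ring.

Counted from the minimum at the reactant end of the path; in this class one molecule passes through the saddle point; all at B3LYP-D3(BJ)/def2-SVP, geometries and harmonic frequencies too, as an ideal gas at 298.15 K and 1 atm. Added here are the changes in zero-point energy and thermal enthalpy and the entropy term, which is minus the temperature times the change in entropy. The barrier goes from 37.7 kcal/mol in electronic energy to 33.7 kcal/mol in free energy: by -4.0 kcal/mol. One molecule keeps its translation and nearly all its rotation: the entropy term alone comes to -1.0 kcal/mol. 56 reactions of the class are counted: their median correction is -4.3 kcal/mol, and four of five run from -4.9 kcal/mol to -3.9 kcal/mol; here it lies inside that range. For a further reaction of the class: its electronic barrier less 4.3 kcal/mol, margin 0.6 kcal/mol: enough in at least four of five counted reactions. Here: 33.4 kcal/mol with the median correction, 33.7 kcal/mol by the calculation: 0.3 kcal/mol apart, inside the margin.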